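`O=C1O[C@@H]([CH2:3][n:5]2c(=S)[nH][n:2][c:6]2-[c:4]2[cH:7]ccc[c:9]2-[c:8]2ccccc2)c2ccccc21`
`C[CH2:15][n:22]1nc[c:19](-[c:10]2ccc([OH:20])cc2)[c:14]1-[c:21]1[cH:12]cc([OH:17])c([C@@H]2O[C@H](C[OH:16])[C@@H](O)[C@@H](O)[C@@H]2[OH:11])[c:13]1O`

The part that moves is C6-C4 in molecule A, `O=C1O[C@@H]([CH2:3][n:5]2c(=S)[nH][n:2][c:6]2-[c:4]2[cH:7]ccc[c:9]2-[c:8]2ccccc2)c2ccccc21`, and C14-C21 in molecule B, `C[CH2:15][n:22]1nc[c:19](-[c:10]2ccc([OH:20])cc2)[c:14]1-[c:21]1[cH:12]cc([OH:17])c([C@@H]2O[C@H](C[OH:16])[C@@H](O)[C@@H](O)[C@@H]2[OH:11])[c:13]1O`. Each shows the passage of two linked aromatic rings through a common plane. In each drawing this axis links a five-membered ring holding nitrogen, through C6 or C14, to a six-membered ring of carbon, through C4 or C21. A neural network potential named OrbMol v2 gave both energies and geometries. The answer begins with the four atoms flanking each axis, as these are the atoms that meet during the turn. Next to the axis of molecule A, C9 bears an aryl ring, C7 bears a hydrogen, N5 bears a methylene carbon and N2 is bare. Of the four atoms beside the axis of molecule B, C19 bears an aryl ring, N22 bears a methylene carbon, C12 bears a hydrogen and C13 bears a hydroxy group. Alike in both drawings is one pair of flanking atoms: a ring nitrogen carrying a side chain and a ring carbon carrying hydrogen. The difference lies in the other pair, where molecule B has a substituent on each atom and molecule A on one atom only. The turn carries each flanking atom of one ring past a flanking atom of the other.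

Molecule A comes first. Its side chain holds H3 and leads to a lactone ring fused to benzene, H7 sits on C7, and C8 is the point where the aryl ring joins C9. Going through the plane brings N5 of molecule A past C7 and N2 past C9. Before the turn the twist of one ring against the other of molecule A is about 60°, at the saddle point 10°, after the turn about 85°. On the edge where N5 of molecule A faces C7, the closest contact at the saddle point is H3···H7 at 1.90 Å. At the transition state, where N2 of molecule A meets C9, N2···C8 is down to 2.70 Å. C6-C4 of molecule A moves from 1.48 Å through 1.49 Å in the transition structure to 1.48 Å. Gas-phase electronic energy is meant, measured from the starting form. The turn meets a 10.4 kcal/mol barrier for molecule A, with 9.4 kcal/mol for the reverse step of molecule A. A single starting conformer stands behind each barrier. Counted from the start, the final form of molecule A is 1.0 kcal/mol higher. The potential aims to copy ωB97M-V/def2-TZVPD.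

Molecule B carries further groups around its axis. A sugar ring sits on the carbon next to C13, and the neighbouring ring carbon holds O17. H11 is on a hydroxy group of that sugar, O16 is on its side arm, and H20 is on the hydroxy group at the far end of the aryl ring on C19. H15 belongs to the side chain on N22, and H12 sits on C12. At the transition state N22 of molecule B faces C12 and C19 faces C13. Before the turn the twist about C14-C21 of molecule B is about 65°, at the saddle point 1°, after the turn about 50°. On the edge where N22 of molecule B faces C12, the closest contact at the transition state is H15···H12 at 1.77 Å. C19-C10 of molecule B turns as well on the way. The contact H20···O16 of molecule B is 8.7 Å before the turn, 5.0 Å at the transition state and 2.0 Å after the turn. At the saddle point the distance H11···O17 of molecule B comes to 2.2 Å; it is 2.3 Å before the turn and 3.4 Å after the turn. This turn costs a barrier of 19.1 kcal/mol for molecule B. End minus start of molecule B comes to 0.2 kcal/mol, and the two count as level. One transition state was located for each molecule, and more may exist.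

Set side by side, the two results read as follows. Molecule A passes over a barrier 8.7 kcal/mol lower than that of molecule B. Each drawing also carries its own groups further from the axis, the lactone in molecule A and the sugar in molecule B. These are different molecules, so a gap in barrier need not come from the axis alone.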